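`C[C:7](=[CH2:4])[C:5](C(=O)C(F)(F)F)=[N+:8]=[N-:9]`

Look at the drawn structures with me and start with the reacting atoms. C4 is a bare methylene end, doubly bonded to C7. C7 carries a methyl group and is joined to C5. C5 carries the trifluoroacetyl group and the diazo unit, N8 and then N9. Here is the step as drawn: `C[C:7](=[CH2:4])[C:5](C(=O)C(F)(F)F)=[N+:8]=[N-:9]>>C[C:7]1=[C:5](C(=O)C(F)(F)F)[N:8]=[N:9][CH2:4]1`. What do you see change? One new bond, C4-N9, forms, and nothing breaks as drawn. C7-C5 rises to a double bond, and C4-C7 and C5-N8 each drop to a single bond. The product holds a five-membered ring.

The step drawn here, read from left to right, is a 1,5-electrocyclisation of a vinyldiazo compound to a 3H-pyrazole.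

How high a barrier would you look for from the structures alone? The forecaster reasoned that the trifluoroacetyl group would spread out the negative charge of the diazo carbon. That should stabilise the reactant and raise the barrier above that of a vinyldiazo compound without the group. The forecaster argued that closure would have to give up part of this delocalisation while the new bond was still long. The methyl group on C7 should speed the closure slightly. The bare C4 end should offer little hindrance to the new bond.

And the energy of the product? The forecaster reasoned that a new single bond would be gained at the cost of only a reorganisation of the other bonds. The forecaster thought the diazo unit would shed its high-energy dipolar character. The product should also keep the trifluoroacetyl group conjugated to the ring double bond. The forecaster expected a clearly favourable closure. The ring itself and the lost stabilisation of the diazo unit by its acyl group should trim that gain.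

So what do you get once the energies are in hand? Energies are given in electronic energy at ωB97M-V/def2-TZVP//B3LYP-D3(BJ)/def2-SVP in the gas phase, unless something else is named, and a barrier is counted from the reactant at its lowest located minimum. For this closure the calculation gives a barrier in electronic energy above the reactant at its lowest located minimum at ωB97M-V/def2-TZVP//B3LYP-D3(BJ)/def2-SVP in the gas phase that comes to 26.7 kcal/mol. The blind forecast of 23.0 kcal/mol for the barrier in electronic energy above the reactant at its lowest located minimum at ωB97M-V/def2-TZVP//B3LYP-D3(BJ)/def2-SVP in the gas phase came out 3.7 kcal/mol too low.

How far does that number move with the method? The barrier in electronic energy above the reactant at its lowest located minimum in the gas phase, always with the saddle point and the minima on both sides as optimised at B3LYP-D3(BJ)/def2-SVP, comes to 25.7 kcal/mol at B3LYP-D3(BJ)/def2-SVP, 26.7 kcal/mol at ωB97X-D/6-311+G(d,p), 27.6 kcal/mol at ωB97X-D/def2-TZVP and 26.7 kcal/mol at ωB97M-V/def2-TZVP. Take the shifts one at a time. Going from B3LYP-D3(BJ)/def2-SVP to ωB97X-D/6-311+G(d,p)//B3LYP-D3(BJ)/def2-SVP, in electronic energy in the gas phase, moves the barrier, counted from the reactant at its lowest located minimum, by 1.0 kcal/mol, which counts as about the same. Next, going from B3LYP-D3(BJ)/def2-SVP to ωB97X-D/def2-TZVP//B3LYP-D3(BJ)/def2-SVP, in electronic energy in the gas phase, raises the barrier, counted from the reactant at its lowest located minimum, by 1.9 kcal/mol.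

Now surround the molecule with a continuum. Going from the gas phase to a conductor-like polarizable continuum model of toluene at B3LYP-D3(BJ)/def2-SVP, in electronic energy, moves the barrier, counted from the reactant at its lowest located minimum, by 0.5 kcal/mol, which counts as about the same. Staying with the same solvent, going from the gas phase to the SMD (solvation model based on density) continuum model of toluene at B3LYP-D3(BJ)/def2-SVP, in electronic energy, moves the barrier, counted from the reactant at its lowest located minimum, by 0.8 kcal/mol, which counts as about the same. Change the solvent, and going from the gas phase to a conductor-like polarizable continuum model of acetonitrile at B3LYP-D3(BJ)/def2-SVP, in electronic energy, moves the barrier, counted from the reactant at its lowest located minimum, by 0.8 kcal/mol, which counts as about the same. Going from the gas phase to the SMD (solvation model based on density) continuum model of acetonitrile at B3LYP-D3(BJ)/def2-SVP, in electronic energy, lowers the barrier, counted from the reactant at its lowest located minimum, by 1.4 kcal/mol.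

Where does the step lead? The step ends with a reaction energy of -3.9 kcal/mol in electronic energy between the minima at the two ends of the path at B3LYP-D3(BJ)/def2-SVP in the gas phase. Its minima also show a reaction energy of -9.6 kcal/mol in electronic energy between the minima at the two ends of the path at ωB97M-V/def2-TZVP//B3LYP-D3(BJ)/def2-SVP in the gas phase. The calculation further finds a reaction energy of -9.4 kcal/mol in electronic energy between the separate, relaxed molecules of the two sides at ωB97M-V/def2-TZVP//B3LYP-D3(BJ)/def2-SVP in the gas phase. The blind forecast of -18.0 kcal/mol for the reaction energy in electronic energy between the separate, relaxed molecules of the two sides at ωB97M-V/def2-TZVP//B3LYP-D3(BJ)/def2-SVP in the gas phase came out 8.6 kcal/mol too low.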